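`N#CC/[N:6]=[CH:1]/[C:7]1=[C:8]([CH3:3])CCCC1`

Notes to self on a hydrogen shift in a ring-bound imine. The imine carbon C1 is double-bonded to N6 and single-bonded to the ring carbon C7. N6 carries a methylene group that ends in the cyano group. C7 is double-bonded to the neighbouring ring carbon C8, and C8 bears the methyl group C3, with H3 as one of its hydrogens. The ring in the drawing has six carbon atoms. Neither side of the drawing shows a formal charge.

The step as drawn: `N#CC/[N:6]=[CH:1]/[C:7]1=[C:8]([CH3:3])CCCC1>>N#CC[NH:6]/[CH:1]=[C:7]1/CCCC[C:8]1=[CH2:3]`.

The step drawn here, read from left to right, is a [1,5] sigmatropic shift of hydrogen from a methyl group, cis to the imine carbon and facing the lone pair of nitrogen, to the nitrogen of a 1-azadiene, giving a dienamine.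

Reading the two sides against each other, H3-N6 forms and H3-C3 breaks. In the same step, C3-C8 rises to a double bond, C7-C1 rises to a double bond, C8-C7 drops to a single bond and C1-N6 drops to a single bond. The cyano group and the four remaining ring methylene groups stay as drawn.

The saddle point and the minima on both sides were optimised at B3LYP-D3(BJ)/def2-SVP in gas phase. Each other level in these notes is a single point on those geometries. So, the open questions: how high is the saddle point above the reactant? What does each of the other levels give for the same structures? How far does each of those numbers lie from the one at the level of the geometries?

Convention for these notes: unless something else is named, an energy here is an electronic energy at B3LYP-D3(BJ)/def2-SVP in the gas phase and a barrier is counted from the reactant at its lowest located minimum.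

The reference number for this saddle point is a barrier that comes to 29.9 kcal/mol above the reactant at its lowest located minimum, in electronic energy at B3LYP-D3(BJ)/def2-SVP in the gas phase. Changing the basis set, on those same geometries, there is a barrier that comes to 33.6 kcal/mol above the reactant at its lowest located minimum, in electronic energy at B3LYP-D3(BJ)/6-31G(d)//B3LYP-D3(BJ)/def2-SVP in the gas phase. Changing the functional and keeping the basis set, the calculation has a barrier that comes to 31.7 kcal/mol above the reactant at its lowest located minimum, in electronic energy at ωB97X-D/def2-SVP//B3LYP-D3(BJ)/def2-SVP in the gas phase.

Now the other end of the path, where the former H3 sits on N6. Reference level again: the two minima are separated by a reaction energy of 3.6 kcal/mol between the reactant and the product, each at its lowest located minimum, in electronic energy at B3LYP-D3(BJ)/def2-SVP in the gas phase. The changed basis set gives a reaction energy of 7.1 kcal/mol between the reactant and the product, each at its lowest located minimum, in electronic energy at B3LYP-D3(BJ)/6-31G(d)//B3LYP-D3(BJ)/def2-SVP in the gas phase. The changed functional gives a reaction energy of 3.4 kcal/mol between the reactant and the product, each at its lowest located minimum, in electronic energy at ωB97X-D/def2-SVP//B3LYP-D3(BJ)/def2-SVP in the gas phase.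

Back to the saddle point, for the distance between levels, in the same order. In electronic energy in the gas phase, the change from B3LYP-D3(BJ)/def2-SVP to B3LYP-D3(BJ)/6-31G(d)//B3LYP-D3(BJ)/def2-SVP raises the barrier, counted from the reactant at its lowest located minimum, by 3.7 kcal/mol. For the second single-point level, in electronic energy in the gas phase, the change from B3LYP-D3(BJ)/def2-SVP to ωB97X-D/def2-SVP//B3LYP-D3(BJ)/def2-SVP raises the barrier, counted from the reactant at its lowest located minimum, by 1.8 kcal/mol.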